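`FC(F)(F)[C:5]#[N+:3][S-:1].CC(C)(C)[C:8]#[CH:6]`

A trifluoromethyl group stands on C5, the carbon end of the three-atom chain C5, N3, S1 in trifluoroacetonitrile sulfide, `FC(F)(F)[C:5]#[N+:3][S-:1]`. This group is the single substituent of C5, and its carbon carries three fluorine atoms. As drawn, C5 is triple-bonded to N3, and N3 bears a formal positive charge. S1, at the other end of the chain, bears a formal negative charge and carries no further substituent. The partner is tert-butylacetylene, `CC(C)(C)[C:8]#[CH:6]`, a terminal alkyne. Its triple bond joins C8 to C6. C8 carries the tert-butyl group, whose central carbon holds three methyl groups, and C6 carries a hydrogen atom.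

The whole change is drawn as `FC(F)(F)[C:5]#[N+:3][S-:1].CC(C)(C)[C:8]#[CH:6]>>CC(C)(C)[c:8]1[c:5](C(F)(F)F)[n:3][s:1][cH:6]1`. Two bonds form: C5-C8 joins the carbon end of the chain to the alkyne carbon that bears the tert-butyl group, and S1-C6 joins the sulfur end to the alkyne carbon that bears the hydrogen atom. No bond breaks. C5-N3 and C8-C6, each drawn as a triple bond in the reactants, are drawn as ring bonds in the product.

The product, `CC(C)(C)[c:8]1[cH:6][s:1][n:3][c:5]1C(F)(F)F`, is an isothiazole, a five-membered ring. Going round this ring from sulfur, the atoms are S1, N3, C5, C8 and C6, and C6 is bonded back to S1. The trifluoromethyl group stays on C5 and the tert-butyl group stays on C8, so these two groups stand on neighbouring ring carbons. The hydrogen atom stays on C6, next to S1. N3 and S1 carry no substituent in the ring.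

As drawn, this reaction is a 1,3-dipolar cycloaddition of a nitrile sulfide to an alkyne; a card of that class is counted over 59 such reactions that we have computed ourselves, each with a path that joins its two ends; all of them are computed here along the path that bonds the substituted carbon of the alkyne to the carbon end of the dipole, and vary in the group on the nitrile sulfide's carbon and in the group on the triple bond. The level is ωB97M-V/def2-TZVP//B3LYP-D3(BJ)/def2-SVP in the gas phase, the energies are electronic, and a barrier counts from the separated molecules. The card's barriers have a median of 6.8 kcal/mol; eight of ten lie between 5.0 kcal/mol and 13.3 kcal/mol. With each member left out in turn, the median of the others misses its barrier by 3.2 kcal/mol on the mean and comes within two kcal/mol for 37% of them. This reaction's own estimate, made without it, is 6.8 kcal/mol. The calculation gives a barrier of 10.9 kcal/mol. Among the card's barriers this one lies inside the span that holds eight of ten. The estimate came out 4.1 kcal/mol too low, a miss larger than the card's mean error of 3.2 kcal/mol. At the saddle point, C5-C8 measures 2.31 Å to 2.45 Å in eight of ten of the card's reactions, 2.40 Å by the card's estimate and 2.49 Å in the calculation; S1-C6 measures 2.55 Å to 2.75 Å in eight of ten of the card's reactions, 2.65 Å by the card's estimate and 2.65 Å in the calculation. As judged by how far its bonds have changed, the saddle point is early.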